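Student: What exactly changes in this ring when it comes apart?

Tutor: Begin with the groups on the reacting atoms, as the reaction draws them: `O=[S@:1]1[CH2:3][CH:2]=[CH:7][C@H:6](c2cccc(Cl)c2)[O:9]1>>O=[S:1]=[O:9].Clc1cccc(/[CH:6]=[CH:7]/[CH:2]=[CH2:3])c1`. The step drawn here, read from left to right, is a retro-hetero-Diels-Alder loss of sulfur dioxide from a sultine to a diene.

C6 carries one hydrogen and a phenyl ring with chlorine in the meta position, and it is bonded to O9 and to the alkene carbon C7. C3 is a methylene group, bonded to S1 and to C2. S1 carries a further oxygen, doubly bonded and outside the ring, beside its bonds to O9 and C3. The sultine ring has six atoms, S1, C3, C2, C7, C6 and O9, and its one double bond is C2-C7. S1 and C6 are both drawn as stereocentres.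

The product side holds two molecules. One is sulfur dioxide, made of S1, O9 and the further oxygen. The other is the diene, a chain of four carbons in the order C3, C2, C7, C6, with a methylene end at C3 and the chlorophenyl group at C6; the alkene at C6 is drawn trans.

Two bonds break: C3-S1 and C6-O9. C3-C2 rises to a double bond, and C7-C6 rises to a double bond. C2-C7 drops to a single bond. O9-S1 rises to a double bond.

One set of geometries, optimised at B3LYP-D3(BJ)/def2-SVP, serves both levels; a reaction energy is the difference between the separate, relaxed molecules of the two sides; the comparison is of electronic energies in the gas phase. The reaction energy of this step is 7.3 kcal/mol at M06-2X/def2-TZVP, 6.3 kcal/mol at ωB97M-V/def2-TZVP: the reaction energy shifts by -1.0 kcal/mol. Within the class, over 326 counted steps, the shift has its median at -2.0 kcal/mol; -2.5 kcal/mol to -1.1 kcal/mol holds eight of ten; this step, one of those counted, lies over that span. On a further step of the class, the class's rule gives its reaction energy at ωB97M-V/def2-TZVP as the one at M06-2X/def2-TZVP less 2.0 kcal/mol, with a margin of 0.9 kcal/mol, that span's farthest reach from its median; what the margin covers is the shift's spread among the counted steps, not the error of either level. For this step the rule yields 7.3 kcal/mol less 2.0 kcal/mol, that is 5.3 kcal/mol; the value computed at ωB97M-V/def2-TZVP is 6.3 kcal/mol; the difference, 1.0 kcal/mol, is outside the margin.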